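`Br[C:6]([CH:3]=[CH2:7])=[CH2:8].c1csc([CH:9]=[O:4])c1>>Br[C:6]1=[CH:3][CH2:7][C@@H:9](c2cccs2)[O:4][CH2:8]1` A bromine-bearing diene and a thiophene aldehyde close a six-membered ring holding one oxygen; two bonds form, C7-C9 and C8-O4. Is it the carbon of the aldehyde group whose charge turns more negative than any other on the way to the transition state?

As to the names of the two molecules, partner A is `[CH2:7]=[CH:3][C:6](=[CH2:8])Br`, which bears C3, C6, C7 and C8, and partner B is `[O:4]=[CH:9]c1cccs1`, which bears O4 and C9. In the calculation, at the reactant end of the path the two partners lie side by side in one complex.

In e, and in the order reactant end of the path, transition state, product end, the labelled atoms bear these IAO charges, at B3LYP-D3(BJ)/def2-SVP: C7 -0.27, -0.30, -0.25; C3 -0.13, -0.10, -0.15; C6 -0.03, -0.09, -0.08; C8 -0.29, -0.11, -0.04; C9 0.24, 0.14, 0.10; O4 -0.40, -0.40, -0.39. In the computed charges, among the labelled atoms C9 has become more negative by 0.10 e on the way to the transition state, more than any other. C9 is the carbon of the aldehyde group, bonded to the thiophene ring and doubly bonded to O4. On the diene side, the largest shift toward positive charge among the labelled atoms on the way to the transition state is C8's: 0.18 e. C8 is the methylene end next to C6, the carbon that bears the bromine atom.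

The Wiberg bond orders (IAO basis, at B3LYP-D3(BJ)/def2-SVP) of the bonds that change, again at the reactant end of the path, the transition state and the product end: C7-C9 0.00, 0.39, 0.98; C8-O4 0.00, 0.46, 0.97; C3-C6 1.08, 1.41, 1.87; C7-C3 1.90, 1.45, 1.01; C6-C8 1.88, 1.38, 1.01; C9-O4 1.83, 1.39, 0.95. Over the bonds that form or break (C7-C9 and C8-O4), and not over those that only change their order, the synchronicity at the transition state comes to 0.92; at 1 all of them would have gone through the same share of their change in bond order. The reacting atoms form a ring of six at the exo transition state, and each molecule is bent out of its own shape there: to reach its shape at the transition state partner A needs 27.4 kcal/mol of electronic energy and partner B 11.8 kcal/mol at B3LYP-D3(BJ)/def2-SVP in the gas phase: the larger part of the distortion is partner A's. Against that cost of the carbon skeleton and the aldehyde group stands an electronic interaction energy of -15.3 kcal/mol between the two distorted partners at the transition state at B3LYP-D3(BJ)/def2-SVP in the gas phase. The Wiberg orders of an atom's own changing bonds, summed at the reactant end of the path, then at the transition state, then at the product end: C9 (C7-C9 and C9-O4): 1.83, 1.78, 1.93, with a value at the transition state that is neither its lowest nor its highest by as much as 0.10; C8 (C8-O4 and C6-C8): 1.88, 1.84, 1.98, with a value at the transition state that is neither its lowest nor its highest by as much as 0.10. For the closure of the oxygen-holding ring the calculation gives a 29.6 kcal/mol barrier in electronic energy above the separated molecules at ωB97M-V/def2-TZVP//B3LYP-D3(BJ)/def2-SVP in the gas phase.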